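`[BH3-:4][NH3+:5].COC[C:8](c1ccncc1)=[O:7]>>[BH2:4][NH2:5].COC[C@@H:8](c1ccncc1)[OH:7]`

`[BH3-:4][NH3+:5].COC[C:8](c1ccc(Cl)cc1)=[O:7]>>[BH2:4][NH2:5].COC[C@@H:8](c1ccc(Cl)cc1)[OH:7]`

The pair shown is made of two reactions of a single class: each time, from left to right as drawn, a transfer of two hydrogens from an amine borane to a carbonyl group.

Both reactions have the same amine borane on the left-hand side, with boron B4 joined to nitrogen N5, H4 on B4 and H5 on N5, and with formal charges of opposite sign drawn on B4 and N5. Beside it stands a ketone with carbonyl carbon C8 and oxygen O7, and C8 also bears a methoxymethyl group. The right-hand side holds two neutral molecules: the boron-nitrogen molecule, in which B4 and N5 each carry two hydrogens, and a secondary alcohol. That side has two bonds absent from the left-hand side, H5-O7 and H4-C8. Two bonds are gone, H5-N5 and B4-H4. C8-O7 drops to a single bond.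

The one group that is changed is the ring on C8. In the 4-pyridyl member it is a pyridine ring, with its nitrogen at the position opposite the ring carbon bonded to C8. In the 4-chlorophenyl member it is a benzene ring, with chlorine on that opposite position. On each side of both reactions the ring is bonded directly to C8, an atom whose bonds change, and the ring nitrogen or the chlorine lies further off.

Reaction energies are ranked with their signs, the more negative being the lower, and not ranked at 1.0 kcal/mol or less apart; for both members the reaction energy is taken between the separate, relaxed molecules of the two sides, right-hand side less left-hand side; structures are not part of the comparison: reactants and products are those of B3LYP-D3(BJ)/def2-SVP, and so are the harmonic frequencies; only the kind of energy changes; level and medium stay B3LYP-D3(BJ)/def2-SVP and the gas phase; free energy is meant at 298.15 K, with each molecule as an ideal gas at 1 atm.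

In electronic energy the reaction energy of the 4-pyridyl member is -21.5 kcal/mol and that of the 4-chlorophenyl member -19.5 kcal/mol: the 4-pyridyl member is lower in reaction energy by 2.0 kcal/mol.

The 4-pyridyl member has a reaction energy of -20.1 kcal/mol in free energy, the 4-chlorophenyl member one of -17.9 kcal/mol, so that the 4-pyridyl member lies 2.2 kcal/mol lower.

The difference, the 4-chlorophenyl member's reaction energy less the 4-pyridyl member's, is itself a reaction energy: that of a formal exchange, the 4-chlorophenyl member's reaction run forwards and the 4-pyridyl member's run backwards.

The 4-pyridyl member's reaction energy shifts by +1.4 kcal/mol between electronic energy and free energy; the 4-chlorophenyl member's shifts by +1.6 kcal/mol; the difference was +2.0 kcal/mol and becomes +2.2 kcal/mol: a change of 0.2 kcal/mol.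

In this class, where 275 pairs of 255 reactions are counted, the median shift of a reaction energy is 2.0 kcal/mol in size, the median change of a difference 0.4 kcal/mol; eight in ten differences change by 0.8 kcal/mol or less; of 200 pairs with a lower member in electronic energy, that member is still the lower in free energy in 186, the other one in none, and the call is too close in 14; the pairs counted for the class include this pair.

If a pair is a new one of this class, take the difference in free energy to be its value in electronic energy: within 0.8 kcal/mol of that value eight times out of ten; the lower member stays the lower in 186 of 200 pairs that can be ranked; for a single reaction energy the median shift is 2.0 kcal/mol: at least twice a difference's 0.4 kcal/mol; the accuracy of the harmonic treatment is not what these counts test.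

Held against that rule, this pair's difference changes by 0.2 kcal/mol, within the rule's 0.8 kcal/mol; and the 4-pyridyl member keeps the lower reaction energy from electronic energy to free energy.

How often such an estimate holds was counted on some computed cases of the class; for further cases it may hold less often.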